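Which bonds form and which break on our board today? `C[CH2:9][CH:6](N)[O:4][CH:5]=O>>N[CH:6]=[O:4].C[CH2:9][CH:5]=O` is the first reaction, and `[H]/N=[CH:1]/[O:8][CH:7]=O>>N=[CH2:1].O=[C:7]=[O:8]` is the second.

Let us take the first reaction, on the top line, and read off its changes. C9-C5 forms. C6-C9 breaks, and C5-O4 breaks too. C6-O4 rises to a double bond. That makes one new bond and two broken ones, with a further bond changing its order.

Now we ask what the molecule on the left is. We write it out, `C[CH2:9][CH:6](N)[O:4][CH:5]=O`, and we see a formate ester. C5 is the formyl carbon: it carries a hydrogen and a doubly bonded oxygen, and O4 ties it to C6. C6 has four partners, namely the amino group, a hydrogen, O4 and C9. C9 is the methylene carbon of an ethyl group, with a methyl group on it.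

Along the chain we meet C9, C6, O4 and C5 in that order, and the new bond joins the two ends of the run. The calculation's saddle point has these reacting atoms in a ring of four atoms. The ethyl group changes partners: on the left C9 is bound to C6, on the right it is bound to C5. O4 keeps C6 and gives up C5. The amino group stays on C6, and the hydrogen stays there too. The formyl hydrogen and the doubly bonded oxygen stay on C5.

Two molecules stand on the right. One is formamide, `N[CH:6]=[O:4]`, in which C6 is the carbonyl carbon and O4 is the carbonyl oxygen. The other is propanal, `C[CH2:9][CH:5]=O`, in which C5 is the aldehyde carbon and the ethyl group sits on it. What is there now that was absent at the start? A carbon-carbon bond between the ethyl group and the former formyl carbon, and an amide where the ester stood.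

The second reaction, on the bottom line, reads off in the same way. C1-H7 forms. C7-H7 breaks, and C1-O8 breaks too. O8-C7 rises to a double bond. Again we have one new bond, two broken ones and a further bond changing its order.

The molecule on the left, `[H]/N=[CH:1]/[O:8][CH:7]=O`, is a formate as well. C7 is the formyl carbon, with H7 and a doubly bonded oxygen on it, and O8 ties it to C1. C1 carries a hydrogen and a double bond to a nitrogen, and that nitrogen carries a hydrogen of its own.

Along the chain we meet H7, C7, O8 and C1 in that order, and the new bond joins the two ends of the run. At the saddle point these reacting atoms, too, form a ring of four atoms. H7 changes partners: on the left it is bound to C7, on the right to C1. O8 keeps C7 and gives up C1. The carbon-nitrogen double bond stays in place, and so do both other hydrogens.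

Two molecules stand on the right here as well. One is methanimine, `N=[CH2:1]`, in which C1 now bears two hydrogens, the former H7 among them. The other is carbon dioxide, `O=[C:7]=[O:8]`, in which C7 has a double bond to O8 and another to the other oxygen, and bears no hydrogen at all.

Now we put the two lines next to each other. Both reactants are formates, and in both the oxygen of the ester link joins the formyl carbon to a carbon that bears a nitrogen. In both, something travels between those two carbons, and the molecule comes apart at the bridging oxygen.

The direction is opposite. On the top line the traveller goes from the nitrogen-bearing carbon to the formyl carbon, and the bridging oxygen ends up with the nitrogen-bearing carbon. On the bottom line the traveller goes from the formyl carbon to the nitrogen-bearing carbon, and the bridging oxygen ends up with the formyl carbon.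

The traveller differs too: the methylene carbon of an ethyl group above, a lone hydrogen below. The nitrogen-bearing carbon has a single bond to an amino group above and a double bond to its nitrogen below. We count seven heavy atoms and nine bonds to hydrogen on the top line, five heavy atoms and three bonds to hydrogen on the bottom line. The products differ as well: an amide and an aldehyde above, an imine and carbon dioxide below.

Read across the board, in the second reaction a hydrogen is among the atoms whose bonds form or break, in the first reaction none is; both start from one molecule and end as more than one; the two are paired because their electronic barriers lie within 5.0 kcal/mol, their heavy atoms within three, they share no molecule and are not of one class.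

All barriers here stand at ωB97M-V/def2-TZVP on geometries from B3LYP-D3(BJ)/def2-SVP in the gas phase; each barrier is counted from the minimum at the reactant end of the path. Zero-point and thermal terms come from a frequency calculation at B3LYP-D3(BJ)/def2-SVP, at 298.15 K.

The barrier of the first reaction, kind by kind, in kcal/mol: 74.8 (electronic energy), 71.9 (with zero-point energy), 71.7 (enthalpy), 72.1 (free energy, harmonic, 1 atm), 72.1 (free energy, low modes after Grimme, 1 M).

For the second reaction, in kcal/mol: 71.2 in electronic energy, 66.7 with zero-point energy, 66.7 as an enthalpy, 67.2 as a free energy (harmonic, 1 atm), 66.8 as a free energy (low modes after Grimme, 1 M).

Each drawing starts from a single molecule on the left. From 1 atm to 1 M neither free-energy barrier moves: in each reaction one species becomes one saddle point. The low modes' treatment after Grimme moves the first reaction's barrier by about -0.1 and the second's by about -0.4 kcal/mol in the last step, apart from the standard state.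

In electronic energy the first reaction's barrier is the higher by 3.6 kcal/mol, in free energy (low modes after Grimme, 1 M) by 5.3 kcal/mol: the gap has grown by 1.7 kcal/mol.

Zero-point energy changes the first reaction's barrier less the second's by +1.6, the step to enthalpy by -0.2, the step to free energy by -0.1 and the last step by +0.4 kcal/mol: +1.7 kcal/mol in all, from +3.6 kcal/mol in electronic energy to +5.3 kcal/mol in free energy (low modes after Grimme, 1 M); a plus raises the first reaction's barrier against the second's.

No other step moves the gap as far as zero-point energy does; in 81 of every 100 pairs of this kind (a hydrogen at the changing bonds in one reaction alone; both from one molecule to more than one) drawn as this one is, computed alike, in which one step leads at all, the same step leads.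

Zero-point energy shifts the second reaction's barrier by -4.5 and the first reaction's by -2.9 kcal/mol; 1.6 kcal/mol lies between the two steps, and the lower one is the second reaction's.

On the bottom line, C7-H7 is the bond from the formyl carbon to its hydrogen, at the end of the chain opposite the nitrogen.

Above 2,500 cm-1 the first reaction has nine modes in the reactant and nine at the saddle point, the second three and two; in both the first count equals the number of bonds to hydrogen atoms; in the second reaction one bond to hydrogen breaks, C7-H7, and one such mode is missing at the saddle point; in the first reaction none breaks and none is missing.

With the bonds to hydrogen and everything else in each drawing in view, of the two zero-point steps the modes above 2,500 cm-1 give 0.0 in the first reaction and -4.1 kcal/mol in the second, 4.1 kcal/mol apart, the lower in the second reaction; all other modes together give -2.9 in the first and -0.4 kcal/mol in the second.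

Our pair moves a carbon in one drawing and a hydrogen in the other: as in 82 of 100 pairs of this kind, the reaction with a hydrogen among the atoms whose bonds form or break has the lower zero-point step; this share is counted over all pairs of the kind, and asks only which zero-point step is the lower.

The modes above 2,500 cm-1 are the stretches of the bonds to hydrogen; in the second reaction the hydrogen whose bond breaks has no such stretch at the saddle point, and that stretch's zero-point energy comes off the barrier; all other modes together take back 2.5 kcal/mol of the 4.1 kcal/mol that the modes above 2,500 cm-1 put between the two zero-point steps.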